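Frontier orbital energies are the place to start, and they belong to two molecules: partner A is `O=c1[cH:1][cH:5][cH:7][cH:8]o1`, which bears C1, C5, C7 and C8, and partner B is `[CH2:3]=[C:4](C)[N+](=O)[O-]`, which bears C3 and C4. Energies are given in electronic energy at B3LYP-D3(BJ)/def2-SVP in the gas phase, unless something else is named, and a barrier is counted from the complex of the two partners. For partner A the calculation places the HOMO of partner A at -6.7 eV at B3LYP-D3(BJ)/def2-SVP and the LUMO of partner A at -1.9 eV at B3LYP-D3(BJ)/def2-SVP. Partner B has the HOMO of partner B at -8.1 eV at B3LYP-D3(BJ)/def2-SVP and the LUMO of partner B at -2.5 eV at B3LYP-D3(BJ)/def2-SVP. Which occupied orbital faces which empty one across the pair? The gap from the HOMO of partner B to the LUMO of partner A at B3LYP-D3(BJ)/def2-SVP, 6.1 eV, is larger than the gap from the HOMO of partner A to the LUMO of partner B at B3LYP-D3(BJ)/def2-SVP, 4.2 eV. Whether charge actually moves from one partner to the other stays an open question until the saddle point is in view.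

The step as drawn is `O=c1o[cH:8][cH:7][cH:5][cH:1]1.C[C:4]([N+](=O)[O-])=[CH2:3]>>C[C@@:4]1([N+](=O)[O-])[C@H:8]2OC(=O)[C@H:1]([CH:5]=[CH:7]2)[CH2:3]1`. The step drawn here, read from left to right, is a Diels-Alder reaction of a 2-pyrone with an alkene. The ring of partner A holds the ring oxygen, the carbonyl carbon and the four carbons C1, C5, C7 and C8. C8 is bonded to the ring oxygen, and C1 to the carbonyl carbon. In partner B, C4 bears a methyl group and a nitro group, while C3 is the methylene end. Two bonds form: C1-C3 and C8-C4. C5-C7 rises to a double bond, while C1-C5, C7-C8 and C3-C4 drop to single bonds.

What does the saddle point look like? The optimised structure has C1-C3 at 2.09 Å and C8-C4 at 2.29 Å at the transition state. The path then arrives at a C1-C3 distance of 1.56 Å at the product end of the path and a C8-C4 distance of 1.56 Å. Distance alone leaves open how much bonding has developed. Charges are IAO charges and bond orders are Wiberg bond orders in the IAO basis. In these terms the saddle point carries a C1-C3 bond order of 0.46 at the transition state and a C8-C4 bond order of 0.31. Where does that place the structure between the two ends? The two forming bonds have made 40% of their change in bond order on average, and this is a central transition state. Does any intermediate lie on the way? The path has a single stage.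

Does charge pass between the partners at this point? Partner A has given up 0.10 e of charge at the transition state, and partner B has taken up 0.10 e of charge at the transition state. What does reshaping the two partners cost? The electronic distortion energy of partner B at B3LYP-D3(BJ)/def2-SVP in the gas phase, 14.8 kcal/mol, is smaller than that of partner A, 20.7 kcal/mol. How high is the climb to this saddle point? The calculation gives a barrier of 21.0 kcal/mol in electronic energy above the complex of the two partners at B3LYP-D3(BJ)/def2-SVP in the gas phase. Where does the step end? It closes with a reaction energy in electronic energy between the minima at the two ends of the path at B3LYP-D3(BJ)/def2-SVP in the gas phase that comes to -17.0 kcal/mol. This step's reaction energy is better taken from ωB97M-V/def2-TZVP, which on the same geometries gives -24.5 kcal/mol.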